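`CC(=O)[CH:3]=[N+:4]=[N-:7].C1COC([C:2]#[N:8])O1>>CC(=O)[C@H:3]1[N:4]=[N:7][N:8]=[C:2]1C1OCCO1`

`[CH2:3]=[N+:4]=[N-:7].C1COC([C:2]#[N:8])O1>>C1COC([C:2]2=[N:8][N:7]=[N:4][CH2:3]2)O1`

Read from left to right, both reactions drawn here are of one class: each is a 1,3-dipolar cycloaddition of a diazo compound to a cyano group.

Same in both reactions: the cyano partner and the three-atom diazo chain. The partner is a five-membered ring of three carbons and two oxygens, and its cyano group, C2 triple-bonded to N8, hangs on the ring carbon between the two oxygens. That ring takes no part in the bond changes and stays intact on C2. The diazo compound is the chain C3, N4, N7, with a positive formal charge on N4 and a negative one on N7. Two bonds form: C3-C2 and N7-N8. No bond breaks as drawn. C3-N4 drops to a single bond, and C2-N8 is drawn triple on the left and double on the right. The one changed group sits directly on C3, an atom that gains a bond: the acetyl member has an acetyl group there, joined through its carbonyl carbon, and the hydrogen member has a hydrogen there, a methylene end at C3. Each product has a new five-membered ring of three nitrogens and two carbons: C3, N4, N7, N8, C2. It holds a double bond between N4 and N7 and another between N8 and C2. C3 keeps its acetyl group in the acetyl member's product and is a ring methylene in the hydrogen member's.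

No lower barrier is named where the two lie within 1.0 kcal/mol; the geometries come from the gas phase for both media; either member's barrier starts from the separated molecules; the barriers are given in electronic energy, all of them at B3LYP-D3(BJ)/def2-SVP. In the gas phase the barrier is 16.5 kcal/mol for the acetyl member and 12.7 kcal/mol for the hydrogen member; between the two lies a gap of 3.8 kcal/mol, the hydrogen member being the lower. In a conductor-like polarizable continuum model of acetonitrile the calculation gives 18.7 kcal/mol for the acetyl member and 11.6 kcal/mol for the hydrogen member: the two lie 7.1 kcal/mol apart, and the hydrogen member has the lower barrier. From the gas phase to the conductor-like model of acetonitrile the acetyl member's barrier moves by +2.2 kcal/mol and the hydrogen member's by -1.1 kcal/mol: the gap (the hydrogen member's barrier less the acetyl member's) goes from -3.8 kcal/mol to -7.1 kcal/mol and so moves by 3.3 kcal/mol. Among 32 counted pairs that 31 reactions of the class form, by size, the median move is 0.9 kcal/mol for a barrier and 1.0 kcal/mol for a gap, and eight gaps of ten move by 2.3 kcal/mol or less; 23 of the pairs have a gap that is called in the gas phase: in the conductor-like model of acetonitrile the order is kept in 20 of these, turned round in none and too close to call in 3; this pair is one of those counted. Turning to a further pair of the class, carry the gap over from the gas phase to the conductor-like model of acetonitrile unchanged and allow 2.3 kcal/mol, which covers eight cases of ten; a barrier by itself moves by 0.9 kcal/mol in the median, no further than a gap (1.0 kcal/mol); these numbers are on the change of medium alone, not on how true the continuum model is. This pair's own move of the gap, 3.3 kcal/mol, lies beyond the 2.3 kcal/mol that covers eight cases of ten; the pair's order holds: the hydrogen member has the lower barrier in the gas phase and in the conductor-like model of acetonitrile.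

How often such an estimate holds was counted on some computed cases of the class; for further cases it may hold less often.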